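Look at the left side of `C[C:9](C)([CH3:7])[N+:4](C)(C)[O-:6]>>C[C:9](C)=[CH2:7].C[N:4](C)[OH:6]`: C9 carries two methyl groups, the methyl carbon C7 and N4, and N4 carries two methyl groups of its own and O6. C7 bears three hydrogens, one of them H7. The reactant is an amine oxide, with a positive formal charge on N4 and a negative one on O6.

The step drawn here, read from left to right, is a Cope elimination.

Which bonds break? C9-N4 breaks, and so does H7-C7. Where does H7 go? It passes from C7 to O6, and H7-O6 forms. C7-C9 rises to a double bond. What comes out? Two neutral molecules: isobutene, `[CH2:7]=[C:9](C)C`, with C7 as its methylene end, and dimethylhydroxylamine, `C[N:4](C)[OH:6]`, in which O6 is now a hydroxyl oxygen on a neutral N4.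

Barriers are heights above the reactant at its lowest located minimum; a solvent model enters by single points alone, on the geometries optimised in the gas phase; all barriers rest on electronic energies from B3LYP-D3(BJ)/def2-SVP. This step's barrier is 16.8 kcal/mol in the gas phase and 21.0 kcal/mol in a conductor-like polarizable continuum model of acetonitrile, a shift of +4.2 kcal/mol with the change of medium. Across the 73 steps counted in this class, this change of medium moves the barrier by +4.5 kcal/mol in the median; +2.5 kcal/mol to +5.5 kcal/mol covers eight of ten steps; this step is one of the counted; it lies within that span. For a further step that belongs to this class, the class's rule gives that step's barrier in the conductor-like model of acetonitrile as the one in the gas phase plus 4.5 kcal/mol, plus or minus 2.0 kcal/mol (so far does the span reach from its median); the margin is on the shift alone, not on how true the continuum model is. On the present step 16.8 kcal/mol plus 4.5 kcal/mol comes out at 21.3 kcal/mol; computed in the conductor-like model of acetonitrile, the barrier is 21.0 kcal/mol; the gap, 0.3 kcal/mol, lies inside the margin; with nothing added the gap would be 4.2 kcal/mol. On the same geometries the more reliable ωB97M-V/def2-TZVP gives this step a gas-phase barrier of 27.1 kcal/mol.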